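`COc1ccc(/[CH:9]=[CH:6]\[O:7][CH2:3][CH:2]=[CH2:8])cc1`

The forecaster thought of the chain of six atoms before anything else. That chain runs from C9 through C6, O7, C3 and C2 to C8 in this reaction: `COc1ccc(/[CH:9]=[CH:6]\[O:7][CH2:3][CH:2]=[CH2:8])cc1>>COc1ccc([C@H:9]([CH2:8][CH:2]=[CH2:3])[CH:6]=[O:7])cc1`. As drawn, from left to right, this step is a Claisen-type [3,3]-sigmatropic rearrangement of an allyl vinyl or allyl aryl ether, sulfide or amine. Reading the drawing, C9-C8 forms and O7-C3 breaks. C6-O7 rises to a double bond and C3-C2 rises to a double bond, while C9-C6 drops to a single bond and C2-C8 drops to a single bond. A para-methoxyphenyl group stands on C9, the carbon that receives the new bond.

How high should the climb be? The forecaster reasoned that the aryl group on C9 would act in two ways. It should give up its conjugation with the enol ether double bond as C9 becomes tetrahedral, and that loss should cost energy. It should also stabilise the partial radical or carbocation-like character expected at C9, and the forecaster judged that the electron-rich ring would do this well, though the carbocation-like picture is probably mistaken, since C9 is the nucleophilic carbon of the enol ether. The forecaster concluded that the two effects would largely cancel. The barrier should then lie close to that of the same step without the aryl group, perhaps slightly lowered by the donor ring.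

What should the transition state look like? The forecaster reasoned that a donor aryl group on the bond-forming carbon would loosen the breaking side. O7-C3 should then be stretched at the saddle point, and C9-C8 should still be long. The forecaster judged that both bonds would be roughly equally made and broken. It concluded that the transition state would stand central along the path.

What does the climb come to in the calculation? For the energies, the level is ωB97M-V/def2-TZVP//B3LYP-D3(BJ)/def2-SVP in the gas phase, the energies are given in electronic energy and a barrier is counted from the minimum at the reactant end of the path, unless something else is named. The step as a whole comes with a reaction energy of -14.4 kcal/mol in electronic energy between the minima at the two ends of the path at ωB97M-V/def2-TZVP//B3LYP-D3(BJ)/def2-SVP in the gas phase. The climb to the saddle point comes out as a 31.0 kcal/mol barrier in electronic energy above the minimum at the reactant end of the path at ωB97M-V/def2-TZVP//B3LYP-D3(BJ)/def2-SVP in the gas phase. The blind forecast of 27.0 kcal/mol for the barrier in electronic energy above the minimum at the reactant end of the path at ωB97M-V/def2-TZVP//B3LYP-D3(BJ)/def2-SVP in the gas phase turned out 4.0 kcal/mol too low.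

Is that saddle point a true one for this step? The optimised structure has a single imaginary frequency of 353i cm-1. Its reacting atoms form a ring of six atoms, arranged as a chair.

How far apart are the two carbons of the new bond? The optimised geometries carry C9-C8 measuring 1.56 Å at the product end of the path and C9-C8 measuring 2.49 Å at the transition state. The forecast of 2.30 Å for C9-C8 turned out 0.19 Å too short.

And what of the bond that breaks? The ether link shows O7-C3 measuring 1.42 Å at the reactant end of the path and O7-C3 measuring 2.01 Å at the transition state. The forecast of 2.00 Å for O7-C3 turned out 0.01 Å too short, which counts as a hit.

What do the bond orders say of the whole ring? Here, by bond order is meant the Wiberg bond order in the IAO basis, by charge the IAO charge, at B3LYP-D3(BJ)/def2-SVP. The two bonds drawn as forming and breaking stand at a C9-C8 bond order of 0.24 at the transition state and an O7-C3 bond order of 0.37. The vinyl side of the ring carries a C6-O7 bond order of 1.43 next to a C9-C6 bond order of 1.43. The allyl side carries a C3-C2 bond order of 1.41 next to a C2-C8 bond order of 1.55.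

Where does the charge sit on the two atoms of the breaking bond? The calculation places a charge of -0.33 e on O7 at the reactant end of the path and a charge of -0.43 e on O7 at the transition state. The partner atom shows a charge of -0.04 e on C3 at the reactant end of the path and a charge of -0.14 e on C3 at the transition state.

Where on the path, then, does the saddle point stand? C9-C8 has covered 25% of the way to its product bond order, and O7-C3 has covered 60% of the way to its product bond order. Breaking thus runs ahead of forming, against the forecast that both bonds would be roughly equally made and broken. On average the two forming and breaking bonds stand at 43% of their change in bond order. The blind forecast that the transition state would be central holds: this is a central transition state.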